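`CC(C)/[CH:3]=[S+:7]/[O-:9].C1CC1[CH:1]=[CH2:2]>>CC(C)[C@H:3]1[S:7][O:9][C@H:1](C2CC2)[CH2:2]1`

`CC(C)/[CH:3]=[S+:7]/[O-:9].Clc1cccc([CH:1]=[CH2:2])c1>>CC(C)[C@H:3]1[S:7][O:9][C@H:1](c2cccc(Cl)c2)[CH2:2]1`

Taken from left to right as drawn, the one reaction is a 1,3-dipolar cycloaddition of a sulfine (a thiocarbonyl oxide) to an alkene and so is the other.

Both reactions start from one and the same sulfine: an isopropyl group on C3, a double bond from C3 to S7, a positive charge drawn on S7 and a negative charge on O9. Next to it on the left-hand side stands a separate alkene with a double bond between C1 and C2. C2 is a bare methylene end, and C1 carries one hydrogen and the group that varies. The right-hand side of each reaction is a single neutral molecule built around a ring of five atoms, running C3, S7, O9, C1, C2 and back to C3.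

Two bonds are new on the right-hand side: C3-C2 and O9-C1. C3-S7 drops to a single bond, and C2-C1 drops to a single bond. The charges drawn on S7 and O9 are gone.

The one thing changed between the two reactions is the group on C1. In the cyclopropyl member it is a three-carbon ring, and in the 3-chlorophenyl member it is a benzene ring bearing chlorine. On the left-hand side this group stands directly on the alkene carbon C1. On the right-hand side it stands on that same atom, now a ring carbon bonded to O9 and C2. The chlorine is further off, with one ring carbon between its own carbon and the carbon attached to C1.

Two reaction energies within 1.0 kcal/mol of each other are too close to call; otherwise the more negative one is named as the lower; structures are not part of the comparison: reactants and products are those optimised at B3LYP-D3(BJ)/def2-SVP for both levels; only the level changes; the reaction energies stay electronic and in the gas phase; one definition serves both members: right-hand side less left-hand side, taken between the separate, relaxed molecules of the two sides.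

The cyclopropyl member's reaction energy at M06-2X/def2-TZVP amounts to -37.6 kcal/mol, the 3-chlorophenyl member's to -36.0 kcal/mol; the two differ by 1.6 kcal/mol, with the cyclopropyl member the lower.

The cyclopropyl member has a reaction energy of -36.9 kcal/mol at ωB97M-V/def2-TZVP, the 3-chlorophenyl member one of -35.6 kcal/mol; the difference comes to 1.3 kcal/mol, and the lower value belongs to the cyclopropyl member.

Subtracting the cyclopropyl member's reaction energy from the 3-chlorophenyl member's gives the energy of a formal exchange: the 3-chlorophenyl member's reaction forwards, the cyclopropyl member's backwards.

The shifts from M06-2X/def2-TZVP to ωB97M-V/def2-TZVP are +0.7 kcal/mol (the cyclopropyl member) and +0.4 kcal/mol (the 3-chlorophenyl member); the difference was +1.6 kcal/mol and becomes +1.3 kcal/mol: a change of 0.3 kcal/mol.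

Within the class (480 counted pairs from 376 reactions), signs aside, the median is 0.6 kcal/mol for a reaction energy's shift and 0.3 kcal/mol for a difference's change, and 0.7 kcal/mol bounds the change in eight pairs out of ten; 354 pairs can be ranked at M06-2X/def2-TZVP, and at ωB97M-V/def2-TZVP the ranking is unchanged in 334, reversed in none and lost, as too close, in 20; this pair is part of that count.

Looking ahead to the next pair of this class, carry the difference at M06-2X/def2-TZVP over unchanged; eight times out of ten the difference at ωB97M-V/def2-TZVP lies within 0.7 kcal/mol of that; in 334 of the 354 ranked pairs the lower member stays the same; single reaction energies are shifted at least twice as much, 0.6 kcal/mol against 0.3 kcal/mol in the median; the counts compare one setting with the other and give no verdict on either level.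

Carried over unchanged, this pair's difference would be off by 0.3 kcal/mol, within the 0.7 kcal/mol allowed; at M06-2X/def2-TZVP as at ωB97M-V/def2-TZVP, the lower reaction energy belongs to the cyclopropyl member.

How often such an estimate holds was counted on some computed cases of the class; for further cases it may hold less often.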